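The nitrile oxide `Fc1cccc([C:2]#[N+:8][O-:6])c1` has a fluorophenyl ring on its carbon C2. C2 is bonded to N8, and N8 carries O6, which bears no further group. The alkyne `C[C:4]#[C:1]C(F)(F)F` has a triple bond between C4 and C1, with a methyl group on C4 and a trifluoromethyl group on C1. Each end of the dipole can meet either alkyne carbon, so two regiochemical paths start from the same pair of molecules.

Path 1 is drawn as `Fc1cccc([C:2]#[N+:8][O-:6])c1.C[C:4]#[C:1]C(F)(F)F>>C[c:4]1[c:2](-c2cccc(F)c2)[n:8][o:6][c:1]1C(F)(F)F`: C2-C4 forms and O6-C1 forms. Path 2 is drawn as `Fc1cccc([C:2]#[N+:8][O-:6])c1.C[C:4]#[C:1]C(F)(F)F>>C[c:4]1[o:6][n:8][c:2](-c2cccc(F)c2)[c:1]1C(F)(F)F`: C2-C1 forms and O6-C4 forms. Each path makes two new bonds and closes a five-membered ring. In the drawn product of path 1, the methyl-bearing C4 stands next to the aryl-bearing C2, and C1 is bonded to O6. In the drawn product of path 2, C1 stands next to C2, and C4 is bonded to O6.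

From these structures one would expect two factors to decide between the paths. The forecaster reasoned that the trifluoromethyl group would take up more room than the methyl group. The forecaster argued that the aryl-bearing carbon would be the tighter end of the dipole and that the bare oxygen would offer room. Path 2 would make the trifluoromethyl group and the aryl ring neighbours, and path 1 would keep them apart. The forecaster thought that the trifluoromethyl group would also drain electron density from the triple bond. The forecaster judged that this pull would slightly favour path 2 and that it would count for less than the demand for room. The forecaster expected that path 1 would have the lower barrier and estimated the size of the gap.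

Energies are given in electronic energy at ωB97M-V/def2-TZVP//B3LYP-D3(BJ)/def2-SVP in the gas phase and a barrier is counted from the separated molecules, unless something else is named. On the order of the two paths, the blind forecast that path 1 would have the lower barrier does not hold: the barrier in electronic energy above the separated molecules at ωB97M-V/def2-TZVP//B3LYP-D3(BJ)/def2-SVP in the gas phase on path 1, 15.5 kcal/mol, is higher than that on path 2, 12.4 kcal/mol. The blind forecast of 2.0 kcal/mol for the gap by which path 1 would lie below the other, both barriers taken in electronic energy above the separated molecules at ωB97M-V/def2-TZVP//B3LYP-D3(BJ)/def2-SVP in the gas phase, came out 5.1 kcal/mol too large. Path 2 is favoured over path 1, of the paths computed, and the barrier in electronic energy above the separated molecules at ωB97M-V/def2-TZVP//B3LYP-D3(BJ)/def2-SVP in the gas phase of path 1 lies 3.1 kcal/mol above that of path 2.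

With the barriers in place, the transition states come next. Bond orders are Wiberg bond orders in the IAO basis and charges are IAO charges, at B3LYP-D3(BJ)/def2-SVP. The transition state is early in both paths. C2-C4 has made 21% of its change in bond order at the transition state of path 1, and O6-C1 has made 19% of its change in bond order. C2-C4 and O6-C1 are about equally far along at the transition state of path 1. Turning to the other pair of new bonds, C2-C1 has made 20% of its change in bond order at the transition state of path 2, and O6-C4 has made 18% of its change in bond order. C2-C1 and O6-C4 are about equally far along at the transition state of path 2.

The atoms of the dipole come next. The two paths are about the same in the charge on C2 and the charge on O6, all at the transition state. Of the two alkyne carbons, path 1 shows C4 with a charge of -0.02 e at the transition state of path 1 beside C1 with a charge of -0.09 e. Path 2 shows C1 with a charge of -0.18 e at the transition state of path 2 beside C4 with a charge of 0.08 e.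

The two ring products differ as well: the reaction energy in electronic energy between the separate, relaxed molecules of the two sides at ωB97M-V/def2-TZVP//B3LYP-D3(BJ)/def2-SVP in the gas phase on path 2, -87.8 kcal/mol, is lower than that on path 1, -81.4 kcal/mol. The same two transition states have a second pair of barriers: the barrier in electronic energy above the separated molecules at B3LYP-D3(BJ)/def2-SVP in the gas phase on path 2, 8.2 kcal/mol, is lower than that on path 1, 12.2 kcal/mol.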